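The bonds to be made and broken are those between the labelled atoms of `O=[C:8]1[CH2:4][CH:6]=[C:3](C2CC2)[C@H:2](c2ccccc2)[O:7]1>>O=[C:8]=[O:7].c1ccc(/[CH:2]=[C:3](\C2CC2)[CH:6]=[CH2:4])cc1`, with C4-C8 and C2-O7 as the two that break. As drawn, from left to right, this step is a retro-hetero-Diels-Alder loss of carbon dioxide from a 3,6-dihydro-2-pyranone to a diene. The reactant is a six-membered ring of five carbon atoms and one oxygen atom, holding a carbonyl group and one carbon-carbon double bond. In it, the carbonyl carbon C8 is bonded to the methylene carbon C4 and to the ring oxygen O7. C4 is bonded to C6, C6 is double-bonded to C3, C3 is bonded to C2, and C2 is bonded to O7. C6 carries one hydrogen, and C3 carries a cyclopropyl group. C2 carries a phenyl group and one hydrogen, and it is the one stereocentre of the reactant. The product side has two molecules. One is carbon dioxide, `O=[C:8]=[O:7]`, made up of C8, O7 and the carbonyl oxygen, which has no label. The other is the diene `[CH2:4]=[CH:6]/[C:3](=[CH:2]/c1ccccc1)C1CC1`, an open chain of C4, C6, C3 and C2, with C4 as its methylene end and the phenyl group on its other end, C2. No pair of atoms that is unbonded in the reactant is bonded in the products. O7-C8 rises to a double bond. C4-C6 rises to a double bond, C3-C2 rises to a double bond, and C6-C3 drops to a single bond. In the diene as drawn, the phenyl group on C2 and the cyclopropyl group on C3 stand cis across C3-C2. The comparison is of electronic energies in the gas phase; a reaction energy is the difference between the separate, relaxed molecules of the two sides; the two levels differ in how the energy is computed, not in the structures: the geometries are those of B3LYP-D3(BJ)/def2-SVP. This step's reaction energy is 1.4 kcal/mol at B3LYP-D3(BJ)/def2-SVP and -4.9 kcal/mol at B3LYP-D3(BJ)/def2-TZVP; the shift is -6.3 kcal/mol; the two levels give the reaction energy opposite signs. For this class (492 counted steps), the shift has a median of -6.4 kcal/mol, eight of ten from -7.1 kcal/mol to -5.9 kcal/mol; this step is among those counted and lies inside that span. On a further step of the class, its reaction energy at B3LYP-D3(BJ)/def2-SVP less 6.4 kcal/mol stands for the one at B3LYP-D3(BJ)/def2-TZVP, give or take 0.7 kcal/mol, that span's farthest reach from its median; such a margin covers the move from one level to the other and says nothing of the error left at the second. Applied to this step, the rule turns 1.4 kcal/mol into -5.0 kcal/mol (less 6.4 kcal/mol); the value computed at B3LYP-D3(BJ)/def2-TZVP is -4.9 kcal/mol, 0.1 kcal/mol away, inside the margin. This step's reaction energy is better taken from ωB97M-V/def2-TZVP, which on the same geometries gives +2.4 kcal/mol. Whether the step is uphill or downhill therefore depends on the level.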